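`CC(C)[C:8]#[N+:2][CH-:7][C:3](C)=[C:1](C)[CH3:4]`

Let us begin with what both reactions share. Each has the same carbon skeleton from C4 through C1, C3, C7 and N2 to C8, and in each one hydrogen, H4, leaves the methyl carbon C4 and ends up on C8, at the far end of that chain. Here is the isopropyl member on the board: `CC(C)[C:8]#[N+:2][CH-:7][C:3](C)=[C:1](C)[CH3:4]>>CC(C)/[CH:8]=[N:2]/[CH:7]=[C:3](/C)[C:1](C)=[CH2:4]`. Beside it we write the cyano member: `C[C:1]([CH3:4])=[C:3](C)[CH-:7][N+:2]#[C:8]C#N>>C[C:1](=[CH2:4])/[C:3](C)=[CH:7]\[N:2]=[CH:8]\C#N`.

Let us read the drawings carefully. H4-C8 forms and H4-C4 breaks. C4-C1 rises to a double bond, C3-C7 rises to a double bond, and C1-C3 drops to a single bond. All of this happens in the same step, and the drawings are identical in every one of these atoms.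

What differs is the group on C8: an isopropyl group in one reaction, a cyano group in the other. The swap sits directly on a reacting atom, the carbon that receives H4. Nothing else on the board has been touched.

We have some open questions. How high is the barrier in each member? What does the saddle point look like in each? Where does each step end?

We begin with the energies, and for these energies are given in electronic energy at ωB97M-V/def2-TZVP//B3LYP-D3(BJ)/def2-SVP in the gas phase and a barrier is counted from the reactant at its lowest located minimum, unless something else is named. For the passage of H4 from C4 to C8, from the cyano member to the isopropyl member the barrier in electronic energy above the reactant at its lowest located minimum at ωB97M-V/def2-TZVP//B3LYP-D3(BJ)/def2-SVP in the gas phase goes down by 2.0 kcal/mol, from 16.6 kcal/mol to 14.6 kcal/mol.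

Now we turn to the two saddle points, and we need one convention for them: by bond order is meant the Wiberg bond order in the IAO basis, by charge the IAO charge, at B3LYP-D3(BJ)/def2-SVP. The varied group stands on C8. The bond to ask about next is therefore H4-C8, the new bond at that very carbon, and we read it against H4-C4, the bond being given up. How do these two stand in the isopropyl member? H4-C4 and H4-C8 are about equally far along at the transition state of the isopropyl member. Now the same pair in the cyano member: at the transition state of the cyano member, H4-C4 and H4-C8 are about equally far along.

And where along the path does each saddle point sit? The transition state is central in both members. Setting the two members side by side, the two members are about the same in the mean share of their change in bond order that the two forming and breaking bonds have made, the charge on C4 and the synchronicity, all at the transition state.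

What remains is the charge at the atoms that are directly involved. What sits on the carbon that carries the varied group? The charge on C8 at the transition state of the cyano member, -0.03 e, is more negative than that at the transition state of the isopropyl member, 0.02 e. And what sits on the travelling hydrogen? The isopropyl member shows 0.12 e on H4 at the transition state of the isopropyl member, and the cyano member shows 0.14 e on H4 at the transition state of the cyano member.

Now we follow each path down to its end, where C8 carries the former H4 and a double bond to N2. The reaction energy in electronic energy between the reactant and the product, each at its lowest located minimum at ωB97M-V/def2-TZVP//B3LYP-D3(BJ)/def2-SVP in the gas phase for the isopropyl member, -27.6 kcal/mol, is lower than that for the cyano member, -24.3 kcal/mol.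

One more view of the barrier remains on the board. The barrier in electronic energy above the reactant at its lowest located minimum at B3LYP-D3(BJ)/def2-SVP in the gas phase for the isopropyl member, 12.2 kcal/mol, is lower than that for the cyano member, 13.9 kcal/mol.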